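`COC(=O)c1ccc([C:2]2=[CH:9][O:8][C:7]2(C)C)cc1>>COC(=O)c1ccc([C:2]([CH:9]=[O:8])=[C:7](C)C)cc1`

`C[C:7]1(C)[O:8][CH:9]=[C:2]1C#N>>C[C:7](C)=[C:2](C#N)[CH:9]=[O:8]`

The pair shown is made of two reactions of a single class: from left to right as drawn, a four-electron ring opening of a 2H-oxete each time.

One swap separates the two reactions: the 4-(methoxycarbonyl)phenyl member has a benzene ring bearing an ester group on C2, and the cyano member has a cyano group there. On the left-hand side of both stands a four-membered ring of C2, C9, O8 and C7, with a double bond between C2 and C9, one hydrogen on C9 and two methyl groups on C7. On the right-hand side stands an open chain ending in an aldehyde, with C7 and its two methyl groups doubly bonded to C2.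

Bond changes, the same for both members: O8-C7 breaks, and the ring is gone. C9-C2 drops to a single bond. O8-C9 rises to a double bond, which makes C9 the aldehyde carbon. C2-C7 rises to a double bond.

The changed group is bonded directly to C2 on both sides, and C2 is one of the atoms whose bonds change. On the left, C2 is a ring atom; on the right, it is the chain carbon joined to both C7 and C9. In the 4-(methoxycarbonyl)phenyl member, a benzene ring carbon makes the bond to C2, and the ester group stands para to that carbon, further off from the reacting atoms. In the cyano member, the cyano carbon is the atom bonded to C2.

A reaction energy is, for both members, the difference between the reactant and the product, each at its lowest located minimum, left-hand side subtracted from right-hand side; structures are not part of the comparison: reactants and products are those optimised at B3LYP-D3(BJ)/def2-SVP for both levels; neither the kind of energy nor the medium changes: each number is an electronic reaction energy in the gas phase; which member has the lower, that is the more negative, reaction energy is said only for differences above 1.0 kcal/mol.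

At B3LYP/def2-SVP the 4-(methoxycarbonyl)phenyl member shows a reaction energy of -17.1 kcal/mol, the cyano member one of -21.4 kcal/mol; the cyano member's reaction energy is the lower of the two, by 4.3 kcal/mol.

For the reaction energy at B3LYP-D3(BJ)/def2-SVP the calculation returns -18.2 kcal/mol for the 4-(methoxycarbonyl)phenyl member and -22.1 kcal/mol for the cyano member; the two differ by 3.9 kcal/mol, with the cyano member the lower.

Subtracting the 4-(methoxycarbonyl)phenyl member's reaction energy from the cyano member's gives the energy of a formal exchange: the cyano member's reaction forwards, the 4-(methoxycarbonyl)phenyl member's backwards.

Putting B3LYP-D3(BJ)/def2-SVP in place of B3LYP/def2-SVP shifts the 4-(methoxycarbonyl)phenyl member's reaction energy by -1.1 kcal/mol and the cyano member's by -0.7 kcal/mol; the difference was -4.3 kcal/mol and becomes -3.9 kcal/mol: a change of 0.4 kcal/mol.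

The count for this class covers 368 pairs built from 264 reactions: one reaction energy shifts by 0.6 kcal/mol and a pair's difference by 0.3 kcal/mol (median sizes); in eight pairs out of ten the difference changes by 0.6 kcal/mol at most; 310 pairs can be ranked at B3LYP/def2-SVP, and at B3LYP-D3(BJ)/def2-SVP the ranking is unchanged in 297, reversed in none and lost, as too close, in 13; this pair was itself counted.

Given a further pair from this class, no correction is applied: the difference at B3LYP/def2-SVP is taken over at B3LYP-D3(BJ)/def2-SVP, and eight times out of ten that misses by 0.6 kcal/mol or less; the lower member stays the lower in 297 of 310 pairs that can be ranked; the 0.3 kcal/mol of a difference compares with 0.6 kcal/mol for a reaction energy on its own: at least double; the 0.6 kcal/mol reflects how the differences scatter, not how accurate either level is.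

For this pair the rule is off by 0.4 kcal/mol, a miss within the 0.6 kcal/mol that covers eight pairs in ten; the ranking is the same both times: the cyano member lies lower at B3LYP/def2-SVP and at B3LYP-D3(BJ)/def2-SVP.

How often such an estimate holds was counted on some computed cases of the class; for further cases it may hold less often.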